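On seeing `Clc1ccc([CH:7]=[N+:2]=[N-:9])cc1.C[C:3]#[C:4]CO>>C[C:3]1=[C:4](CO)[C@H:7](c2ccc(Cl)cc2)[N:2]=[N:9]1`, the forecaster reasoned that two pi bonds would be traded for two sigma bonds. It reasoned that this trade should make the step strongly exothermic. The forecaster concluded that the transition state should lie early, with both forming bonds still long.

As drawn, from left to right, this step is a 1,3-dipolar cycloaddition of a diazo compound to an alkyne. Partner A is `[N-:9]=[N+:2]=[CH:7]c1ccc(Cl)cc1`, which bears N2, C7 and N9, and partner B is `C[C:3]#[C:4]CO`, which bears C3 and C4. In partner A, C7 carries one hydrogen and a benzene ring with chlorine in the para position. In partner B, C3 carries a methyl group and C4 a hydroxymethyl group. Two bonds form, C7-C4 and N9-C3. The product `C[C:3]1=[C:4](CO)[C@H:7](c2ccc(Cl)cc2)[N:2]=[N:9]1` has a ring of five atoms: C7, N2, N9, C3 and C4. In that ring C7-N2 drops to a single bond, and C4-C3, drawn triple in partner B, stands as the ring double bond.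

The forecaster argued that C7 should be the nucleophilic end of the dipole. It assumed that the alkyne carbons would be only weakly polarized. The forecaster reasoned that the carbon-carbon interaction would dominate the orbital overlap, so that C7-C4 should be appreciably shorter than N9-C3 at the saddle point. The methyl group on C3 was thought to add some resistance on the lagging bond. The aryl group on C7 was thought to delocalize the charge of the dipole and to make the dipole less reactive. The para chlorine should temper the nucleophilicity of C7 further. Two substituents on the alkyne should also make the approach somewhat harder. From these points the forecaster inferred one barrier in electronic energy from the separated reactants and one distance for each forming bond.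

The calculation locates a saddle point with a single imaginary frequency of 437i cm-1. At this transition state the reacting atoms form a ring of five atoms, and along the path the bonds change in one stage. The optimised structure has a C7-C4 distance of 2.24 Å at the transition state. The forecast of 2.25 Å for C7-C4 turned out 0.01 Å too long, which counts as a hit. Across the ring from that bond, the computed geometry has an N9-C3 distance of 2.29 Å. The forecast of 2.55 Å for N9-C3 turned out 0.26 Å too long. The closed ring has a C7-C4 distance of 1.51 Å at the product end of the path and an N9-C3 distance of 1.44 Å.

How far have the bonds come at the saddle point? By bond order is meant the Wiberg bond order in the IAO basis, by charge the IAO charge, at B3LYP-D3(BJ)/def2-SVP. The two new contacts show a C7-C4 bond order of 0.29 at the transition state and an N9-C3 bond order of 0.26. C7-C4 stands at 29% of its change in bond order, while N9-C3 stands at 24% of its change in bond order. The two forming bonds have made 27% of their change in bond order on average. The blind forecast that the transition state would be early holds: this is an early transition state. The bonds already present in the partners stand at a C7-N2 bond order of 1.26 at the transition state, a C4-C3 bond order of 2.47 and an N9-N2 bond order of 2.27. Across the saddle point, C7-C4 makes up 57% of the stretching of the two forming bonds in the imaginary mode, while N9-C3 makes up 43% of the stretching of the two forming bonds in the imaginary mode.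

What passes between the two molecules? Between them, partner A has given up 0.06 e of charge at the transition state, and partner B has taken up 0.06 e of charge at the transition state. The separate molecules offer these frontier orbitals: partner A has the HOMO of partner A at -5.7 eV at B3LYP-D3(BJ)/def2-SVP and the LUMO of partner A at -1.8 eV at B3LYP-D3(BJ)/def2-SVP. Partner B has the HOMO of partner B at -7.0 eV at B3LYP-D3(BJ)/def2-SVP and the LUMO of partner B at 0.7 eV at B3LYP-D3(BJ)/def2-SVP. The gap from the HOMO of partner A to the LUMO of partner B at B3LYP-D3(BJ)/def2-SVP, 6.4 eV, is larger than the gap from the HOMO of partner B to the LUMO of partner A at B3LYP-D3(BJ)/def2-SVP, 5.1 eV.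

What does it cost to bring the partners into the shape of the saddle point? Here the level is ωB97M-V/def2-TZVP//B3LYP-D3(BJ)/def2-SVP in the gas phase, energies are told in electronic energy and a barrier is measured from the separated molecules, save where something else is named. The electronic distortion energy of partner A at B3LYP-D3(BJ)/def2-SVP in the gas phase, 18.6 kcal/mol, is larger than that of partner B, 11.0 kcal/mol. Against this cost stands an electronic interaction energy of -19.5 kcal/mol between the two distorted partners at the transition state at B3LYP-D3(BJ)/def2-SVP in the gas phase. The 18.6 kcal/mol of electronic energy to distort partner A, the 11.0 kcal/mol of electronic energy to distort partner B and the electronic interaction energy of -19.5 kcal/mol between them add up to the barrier of 10.1 kcal/mol in electronic energy above the separated molecules at B3LYP-D3(BJ)/def2-SVP in the gas phase. Over the whole step, the calculation has a reaction energy of -54.3 kcal/mol between the separate, relaxed molecules of the two sides, in electronic energy at ωB97M-V/def2-TZVP//B3LYP-D3(BJ)/def2-SVP in the gas phase. The climb to the saddle point comes out as a 14.9 kcal/mol barrier above the separated molecules, in electronic energy at ωB97M-V/def2-TZVP//B3LYP-D3(BJ)/def2-SVP in the gas phase. The blind forecast of 19.5 kcal/mol for the barrier in electronic energy above the separated molecules at ωB97M-V/def2-TZVP//B3LYP-D3(BJ)/def2-SVP in the gas phase turned out 4.6 kcal/mol too high.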